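`C[c:6]1[n:7][n:2][n:9](-c2cccc(-c3ncco3)c2)[n:1]1`

I look at the drawing first. A methyl group sits on C6. An aryl ring sits on N9. That aryl ring carries a second five-membered ring. N1 lies between C6 and N9 and bears no group. N7 and N2 sit side by side and bear no group either. I write the whole reaction down: `C[c:6]1[n:7][n:2][n:9](-c2cccc(-c3ncco3)c2)[n:1]1>>C[C:6]#[N+:1][N-:9]c1cccc(-c2ncco2)c1.[N:7]#[N:2]`. The reacting ring of the reactant has five members, four of them nitrogen.

As drawn, from left to right, this step is a loss of dinitrogen from a 2,5-disubstituted tetrazole to a nitrile imine.

Which bonds must go? I read two off the drawing. C6-N7 breaks. N9-N2 breaks. N7 and N2 leave as dinitrogen. That much is certain from the structures.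

Now for what one would expect from them. The forecaster reasoned that one transition state should carry the whole cleavage and that no intermediate should form. The forecaster argued that a nitrogen-nitrogen single bond in the ring should be weaker than a carbon-nitrogen bond. The aryl group on N9 should take up the negative charge developing there, so N9-N2 should change before C6-N7. The forecaster reasoned that the ring would have to give up its stabilization before dinitrogen and the new triple bond repaid it. The forecaster guessed a figure for the barrier from that cost. The forecaster judged that the energy lost and the energy regained would nearly cancel, so it expected the transition state to sit near the middle of the path.

I have those guesses in hand. I turn to the calculation. Barriers are counted from the minimum at the reactant end of the path; unless something else is named they are given in electronic energy, in the gas phase, at B3LYP-D3(BJ)/def2-SVP. The bond orders are of Wiberg's kind, in the IAO basis.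

I pick N9-N2 and C6-N7 to watch. 26% into the stretch of the path in which the bonds change, the electronic energy at B3LYP-D3(BJ)/def2-SVP in the gas phase stands at 27.1 kcal/mol above the minimum at the reactant end of the path; C6-N7 is 1.40 Å long (bond order 1.13), N9-N2 is 1.82 Å long (0.72).

Do N9-N2 and C6-N7 change together or one after the other? The blind forecast that N9-N2 would change before C6-N7 along the path holds: along the path C6-N7 lags behind N9-N2. N9-N2 reaches half of its change at 32% of the stretch of the path in which the bonds change; C6-N7 reaches half of its change at 54% of that stretch. On the shape of the path, the blind forecast that the path would run in one stage holds: along the path the bonds change in one stage.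

Where does the transition state lie? The transition state lies at 59% of the stretch of the path in which the bonds change. The blind forecast that the transition state would be central does not hold: judged by how far the bond changes have come, the transition state is late.

Next I want the height. The climb comes out as a barrier in electronic energy above the minimum at the reactant end of the path at B3LYP-D3(BJ)/def2-SVP in the gas phase that comes to 38.5 kcal/mol. Beside it stands a barrier in electronic energy above the minimum at the reactant end of the path at ωB97M-V/def2-TZVP//B3LYP-D3(BJ)/def2-SVP in the gas phase that comes to 45.9 kcal/mol. The blind forecast of 40.0 kcal/mol for the barrier in electronic energy above the minimum at the reactant end of the path at B3LYP-D3(BJ)/def2-SVP in the gas phase lies 1.5 kcal/mol over the calculated value and counts as a hit.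

I check C6-N7 and N9-N2 at the saddle point. 59% into the stretch of the path in which the bonds change, the electronic energy at B3LYP-D3(BJ)/def2-SVP in the gas phase stands at 38.5 kcal/mol above the minimum at the reactant end of the path; C6-N7 is 1.77 Å long (bond order 0.54), N9-N2 is 2.18 Å long (0.31).

At 59% of that stretch the path is not yet at its end: the energy there lies 21.3 kcal/mol above the minimum at the product end of the path. The calculation gives a reaction energy in electronic energy between the minima at the two ends of the path at B3LYP-D3(BJ)/def2-SVP in the gas phase that comes to 17.2 kcal/mol. In electronic energy at this level, the step lies further uphill than the near cancellation that the forecaster expected.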